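`CO[C@@H:9]1[C:5](=O)[CH:6]=[C:3]1O[Si](C)(C)C>>CO/[CH:9]=[C:3](/O[Si](C)(C)C)[CH:6]=[C:5]=O`

`CO[C@H:9]1[C:5](=O)[CH:6]=[C:3]1[Si](C)(C)C>>CO/[CH:9]=[C:3](/[Si](C)(C)C)[CH:6]=[C:5]=O`

The pair shown is made of two reactions of a single class: from left to right as drawn, an electrocyclic ring opening of a cyclobutenone to a vinylketene each time.

The trimethylsiloxy member and the trimethylsilyl member share one reacting skeleton. The left-hand side of each is a single molecule with a four-membered carbon ring, and the right-hand side of each is a single open-chain molecule. On the left, the ring runs C3, C6, C5, C9 and back to C3: C5 is the carbonyl carbon, a double bond joins C6 to C3, and C9 carries a methoxy group. On the right stands the chain C9, C3, C6, C5, ending in the ketene oxygen on C5. The bond C5-C9 is gone. C3-C9 rises to a double bond, C5-C6 rises to a double bond, and C6-C3 drops to a single bond. The changed group is the one on C3: a trimethylsiloxy group, bound through its oxygen, in the trimethylsiloxy member, and a trimethylsilyl group, bound through its silicon, in the trimethylsilyl member. On both sides of each reaction this group stands directly on C3, an atom whose bonds change, and C3 is next to C9, one end of the broken bond.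

Lower means further towards the negative; at 1.0 kcal/mol or less apart, two reaction energies are too close to call; one definition serves both members: right-hand side less left-hand side, taken between the reactant and the product, each at its lowest located minimum; the structures of reactants and products were optimised once, in the gas phase, and both media use them; the reaction energies compared are electronic ones, from the single level B3LYP-D3(BJ)/def2-SVP. For the reaction energy in the gas phase the calculation returns 3.7 kcal/mol for the trimethylsiloxy member and -8.5 kcal/mol for the trimethylsilyl member: the trimethylsilyl member is lower in reaction energy by 12.2 kcal/mol. The trimethylsiloxy member's reaction energy in a conductor-like polarizable continuum model of acetonitrile amounts to 5.5 kcal/mol, the trimethylsilyl member's to -7.6 kcal/mol: a difference of 13.1 kcal/mol, and the trimethylsilyl member lies lower. The difference, the trimethylsilyl member's reaction energy less the trimethylsiloxy member's, is what a formal exchange would cost or give: the trimethylsilyl member's reaction forwards together with the trimethylsiloxy member's backwards. Between the gas phase and the conductor-like model of acetonitrile the shifts in reaction energy are +1.8 kcal/mol for the trimethylsiloxy member, +0.9 kcal/mol for the trimethylsilyl member; the difference was -12.2 kcal/mol and becomes -13.1 kcal/mol: a change of 0.9 kcal/mol. In this class, where 275 pairs of 256 reactions are counted, 0.5 kcal/mol is the median size of a difference's change, 1.8 kcal/mol that of a reaction energy's shift; in eight pairs out of ten the change is 1.0 kcal/mol or less; for the 198 pairs that can be ranked in the gas phase, the ranking in the conductor-like model of acetonitrile is the same in 184, reversed in none and too close to call in 14; this pair was itself counted. If the pair is a new one of this class, no correction is applied: the difference in the gas phase is taken over in the conductor-like model of acetonitrile, and eight times out of ten that misses by 1.0 kcal/mol or less; the ranking is kept in 184 of 198 ranked pairs; single reaction energies are shifted at least twice as much, 1.8 kcal/mol against 0.5 kcal/mol in the median; what is measured is the change of medium, not the error of the continuum model. This pair's own difference changes by 0.9 kcal/mol between the two settings, within the rule's 1.0 kcal/mol; the trimethylsilyl member stays the lower member, in the gas phase and in the conductor-like model of acetonitrile.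

How often such an estimate holds was counted on some computed cases of the class; for further cases it may hold less often.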